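`[H]/N=[C:9](/CC(C)[CH:3]=O)[CH3:5]`

C9 is an imine carbon: it is double-bonded to a nitrogen that carries a hydrogen, and it bears the methyl group C5 and a methylene group. C3 is an aldehyde carbon: it is double-bonded to oxygen, and it bears the hydrogen H3 and a methine carbon with a further methyl group on it. The methylene and the methine link C9 to C3. The reaction as drawn is `[H]/N=[C:9](/CC(C)[CH:3]=O)[CH3:5]>>[H]/N=[CH:9]/CC(C)[C:3](=O)[CH3:5]`. C9-H3 forms and C5-C3 forms, while C3-H3 breaks and C5-C9 breaks. At the transition state the reacting atoms form a ring of four atoms.

The forecaster reasoned that a methyl group would be a poor bridging group. Its carbon would have to be partly bonded to two centres at once. It would also have to travel a long way between C9 and C3. The barrier should then be very high, beyond what hydrogen shifts alone would require. The forecaster reasoned that the light hydrogen H3 would move first because the carbonyl should already weaken C3-H3. It expected C3-H3 to stretch first and C9-H3 to complete later along with the methyl transfer. The forecaster reasoned that gaining a ketone should nearly cancel against giving up the ketimine for an aldimine. The transition state should then sit about midway. The mismatch in timing between the hydrogen part and the methyl part should give a path of two distinct stages through one saddle point.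

The level is B3LYP-D3(BJ)/def2-SVP in the gas phase and the energies are given in electronic energy, unless something else is named; a barrier is counted from the minimum at the reactant end of the path. Bond orders are Wiberg bond orders in the IAO basis. The atoms to watch are C5 and H3. 26% into the stretch of the path in which the bonds change, the electronic energy at B3LYP-D3(BJ)/def2-SVP in the gas phase stands at 65.2 kcal/mol above the minimum at the reactant end of the path; C9-H3 is 1.85 Å long (bond order 0.06), C5-C3 is 2.21 Å long (0.14), C3-H3 is 1.13 Å long (0.83), C5-C9 is 1.98 Å long (0.71).

Where does the transition state lie? The transition state comes at 53% of the stretch of the path in which the bonds change. The blind forecast that the transition state would be central holds: judged by how far the bond changes have come at the transition state, 46% on average (under 40% early, over 60% late), the transition state is central; the per cent of the stretch says where it lies on the way, which is another measure.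

How high does the saddle point stand? The calculation gives a barrier in electronic energy above the minimum at the reactant end of the path at ωB97M-V/def2-TZVP//B3LYP-D3(BJ)/def2-SVP in the gas phase that comes to 95.3 kcal/mol. The path's own energies yield a barrier in electronic energy above the minimum at the reactant end of the path at B3LYP-D3(BJ)/def2-SVP in the gas phase that comes to 89.8 kcal/mol. The blind forecast of 70.0 kcal/mol for the barrier in electronic energy above the minimum at the reactant end of the path at B3LYP-D3(BJ)/def2-SVP in the gas phase was 19.8 kcal/mol too low.

Do the bonds change together or one after the other? Along the path C5-C3 and C3-H3 change together. C5-C9 is further along than C3-H3 at the transition state. The forecast that H3 would move first, ahead of the methyl group, does not hold. Now the pair C3-H3 and C9-H3: the blind forecast that C3-H3 would change before C9-H3 along the path stays open: the calculation does not settle it. The forecast that the path would run in two stages does not hold: along the path the bonds change in one stage.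

The atoms to look at next are C9 and C3. 76% into the stretch of the path in which the bonds change, the electronic energy at B3LYP-D3(BJ)/def2-SVP in the gas phase stands at 58.9 kcal/mol above the minimum at the reactant end of the path; C9-H3 is 1.13 Å long (bond order 0.79), C5-C3 is 1.84 Å long (0.77), C3-H3 is 1.66 Å long (0.11), C5-C9 is 2.29 Å long (0.08). The point at 76% of that stretch is not the path's end: its energy stands 62.2 kcal/mol above the minimum at the product end of the path. The step has a reaction energy of -3.3 kcal/mol in electronic energy between the minima at the two ends of the path at B3LYP-D3(BJ)/def2-SVP in the gas phase.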